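The forecaster's first thought on seeing the structures went to the nitrogen bridge of the cage. The step as drawn is `CC[C@@H]1[C@@H](C=O)[C@@H:6]2[CH:4]=[N:1][C@H:9]1[N:5]=[N:7]2>>CC[C@@H]1[C@@H](C=O)[CH:6]=[CH:4][N:1]=[CH:9]1.[N:7]#[N:5]`. The step drawn here, read from left to right, is a retro-Diels-Alder loss of dinitrogen from the bicyclic adduct of an azine and an alkene.

In the reactant, C6 and C9 are the two bridgeheads of a bicyclic cage with three bridges of two atoms each. N7 and N5, joined by a double bond, form one bridge. C4 and N1, also joined by a double bond, form the second. Two saturated carbons form the third: the one bonded to C9 bears the ethyl group, and the one bonded to C6 bears the formyl group. C9 is thus bonded to N1, N5 and the ethyl-bearing carbon, while C6 is bonded to C4, N7 and the formyl-bearing carbon. Two bonds break, C6-N7 and N5-C9, and N5 and N7 leave as dinitrogen. In the ring that remains, C6-C4 rises to a double bond, C9-N1 rises to a double bond, and N1-C4 drops to a single bond. N7-N5 rises to the triple bond of dinitrogen. The ethyl and formyl groups stay on their carbons.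

From these structures the forecaster pictured a single concerted motion. The forecaster reasoned that both bonds to the bridge nitrogens would lengthen together and that the bridge would tighten toward a triple bond. The forecaster judged that the groups around the reacting atoms would matter little for the electronics of this path, and that they would still introduce some asymmetry. The forecaster thought that the lone pair on N1 and the growing conjugation would stabilise partial radical or polar character at C9. It expected the formyl group to delay cleavage at C6 slightly through a small withdrawing influence. On those grounds the forecaster expected N5-C9 to be somewhat shorter than C6-N7 at the transition state, a mistaken inference since those grounds would make N5-C9 the longer bond, and it guessed a definite length for each. The forecaster concluded that the transition state would be central, since the step should be concerted and strongly exothermic. For the barrier it expected a value typical of cage fragmentations that release dinitrogen. The forecaster reasoned that conjugation between the azo and imine units would keep that barrier from climbing higher, but that premise is mistaken: the saturated bridgeheads C6 and C9 keep those units out of conjugation in the reactant.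

How far do the two bonds stretch on the way to the saddle point? For the bond at the formyl end of the cage, the optimised structures have C6-N7 at 1.51 Å at the reactant end of the path and C6-N7 at 1.88 Å at the transition state. The forecast of 2.15 Å for C6-N7 is 0.27 Å longer than the calculated value. For the bond at the ethyl end, the calculation places N5-C9 at 1.51 Å at the reactant end of the path and N5-C9 at 1.77 Å at the transition state. The forecast of 2.08 Å for N5-C9 is 0.31 Å longer than the calculated value. Set side by side at the saddle point, C6-N7 at the transition state, 1.88 Å, is longer than N5-C9, 1.77 Å.

Bond orders come next, and bond orders are Wiberg bond orders in the IAO basis and charges are IAO charges, at B3LYP-D3(BJ)/def2-SVP. The two bonds to the bridge nitrogens stand at a bond order of 0.55 for C6-N7 at the transition state and a bond order of 0.61 for N5-C9. Between the two bridge nitrogens the calculation has a bond order of 2.33 for N7-N5. The bonds of the ring that remains carry a bond order of 1.26 for C6-C4, a bond order of 1.26 for C9-N1 and a bond order of 1.58 for N1-C4.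

Where, then, does the saddle point stand along the path? C6-N7 has covered 41% of the way to its product bond order, and N5-C9 has covered 35% of the way to its product bond order. The guess that cleavage at C6 would lag does not hold, though the forecast order of the two lengths does. The two breaking bonds have made 38% of their change in bond order on average, with a synchronicity of 0.92 at the transition state. Along the path the bonds change in one stage. The blind forecast that the transition state would be central does not hold: the saddle point is early.

The energies of the step remain. Unless the sentence names something else, read every energy as electronic energy at ωB97X-D/def2-TZVP on geometries from B3LYP-D3(BJ)/def2-SVP in the gas phase and every barrier as measured from the reactant at its lowest located minimum. The two sides of the step are separated by a reaction energy that comes to -34.1 kcal/mol in electronic energy between the separate, relaxed molecules of the two sides at ωB97X-D/def2-TZVP//B3LYP-D3(BJ)/def2-SVP in the gas phase. For the climb to the saddle point, the calculation gives a barrier that comes to 11.1 kcal/mol in electronic energy above the reactant at its lowest located minimum at ωB97X-D/def2-TZVP//B3LYP-D3(BJ)/def2-SVP in the gas phase. The blind forecast of 23.0 kcal/mol for the barrier in electronic energy above the reactant at its lowest located minimum at ωB97X-D/def2-TZVP//B3LYP-D3(BJ)/def2-SVP in the gas phase lies 11.9 kcal/mol over the calculated value.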